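`COC[S@@+:2]([CH2-:6])[C:8](C)(C)[CH3:7]`

The ring of atoms in which the bonds change has five members, H7, C6, S2, C8 and C7, in the step as drawn: `COC[S@@+:2]([CH2-:6])[C:8](C)(C)[CH3:7]>>COC[S:2][CH3:6].C[C:8](C)=[CH2:7]`. As drawn, from left to right, this step is an alpha',beta elimination of a free sulfonium ylide over five centres, the ylide carbon taking the beta hydrogen, giving an alkene and a sulfide. The reactant `[CH2-:6][S@+:2](COC)[C:8](C)(C)[CH3:7]` is a sulfonium ylide. S2 bears the formal positive charge and a methoxymethyl group, C6 is a methylene carbon with the formal negative charge, and C8 is the quaternary carbon of a tert-butyl group, with C7 as one of its three methyl carbons. On the product side stand two neutral molecules: the sulfide `COC[S:2][CH3:6]`, methoxymethyl methyl sulfide, and the alkene `[CH2:7]=[C:8](C)C`, isobutene. S2 is drawn as a stereocentre in the ylide and as a divalent sulfur in the sulfide. The one new bond is H7-C6, which turns C6 into the methyl group on sulfur. H7-C7 breaks and C8-S2 breaks. C7-C8 rises to a double bond, with C7 as the methylene end of the alkene. In this class one molecule becomes two; the geometries, the harmonic frequencies and the energies all come from one level, B3LYP-D3(BJ)/def2-SVP in the gas phase; a reaction energy here is the product side's energy less the reactant side's, taken between the separate, relaxed molecules of the two sides; free energies are for ideal gases at 298.15 K, each species at 1 atm; the entropy term of a correction is minus that temperature times the change of entropy, so a loss of entropy gives it a plus sign. A correction of -12.8 kcal/mol leads from this step's reaction energy of -35.1 kcal/mol in electronic energy to -47.9 kcal/mol in free energy. One molecule ends as two, so vibration has turned into free motion: the entropy term alone comes to -12.2 kcal/mol; zero-point energy and thermal enthalpy make up the other -0.6 kcal/mol of the correction. Whatever the class, over 8,900 computed steps in which one molecule becomes two, the largest with 27 non-hydrogen atoms, the middle one of the corrections is -15.2 kcal/mol; four in five stay between -17.1 kcal/mol and -13.4 kcal/mol; so the rule by the count of molecules reads, for a step of no known class: its electronic reaction energy less 15.2 kcal/mol, with 1.9 kcal/mol as the margin. The margin is too narrow for some kinds of splitting, though, which take off about 18 kcal/mol. For the 62 steps counted in this class alone the correction has a median of -13.0 kcal/mol and spans -13.9 kcal/mol to -12.0 kcal/mol in four cases of five; the step told here stands inside that range. On a further step of the class the estimate of the reaction energy in free energy is its electronic reaction energy less 13.0 kcal/mol, with a margin of 1.0 kcal/mol (how far that range reaches from its median: at least four in five of the counted steps stay within that margin); a margin here is on the correction alone, not on the reaction energy's own accuracy. Worked on this step, the rule by the count of molecules gives -50.3 kcal/mol; the calculation has -47.9 kcal/mol; the two lie 2.4 kcal/mol apart, outside the count's margin of 1.9 kcal/mol. By the class's median, -35.1 kcal/mol less 13.0 kcal/mol, the estimate for this step is -48.1 kcal/mol: a gap of 0.2 kcal/mol to the computed -47.9 kcal/mol, inside the class's margin of 1.0 kcal/mol; on this step the class's rule is the closer of the two.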